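`C/[CH:2]=[CH:5]/[CH:1]=[CH2:9].O=C(C(F)(F)F)[CH:4]=[CH2:7]`

Six atoms make up the ring in which the bonds change: C9, C1, C5 and C2 of the diene, C4 and C7 of the ketone partner `[CH2:7]=[CH:4]C(=O)C(F)(F)F`. Two bonds form, C9-C4 and C2-C7. C1-C5 rises to a double bond, while C9-C1, C5-C2 and C4-C7 each drop to a single bond. What comes out is a cyclohexene with the trifluoromethyl ketone on C4.

Now the one change. The methyl member uses the diene `[CH2:9]=[CH:1]/[CH:5]=[CH:2]/C`, the nitro member uses the diene `[CH2:9]=[CH:1]/[CH:5]=[CH:2]/[N+](=O)[O-]`, and the ketone partner stays as it is. The group in question sits on C2, right on a reacting atom, at one end of the diene. Anyone choosing between these two dienes has a few things to ask. How high is the barrier with each group on C2? What happens at C2-C7, the new bond at the substituted carbon? What happens at C9-C4, at the other end of the ring? And where does the step end?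

For the energies, barriers are counted from the separated molecules; unless something else is named they are given in electronic energy, in the gas phase, at ωB97M-V/def2-TZVP//B3LYP-D3(BJ)/def2-SVP. On the swap itself, the calculation says that going from the methyl member to the nitro member raises the barrier in electronic energy above the separated molecules at ωB97M-V/def2-TZVP//B3LYP-D3(BJ)/def2-SVP in the gas phase by 1.1 kcal/mol, from 12.5 kcal/mol to 13.6 kcal/mol.

For the transition states, bond orders are Wiberg bond orders in the IAO basis, at B3LYP-D3(BJ)/def2-SVP. Start at the carbon that carries the group, with C2-C7. The optimised structures have 2.56 Å for C9-C4 and 2.04 Å for C2-C7 at the transition state of the methyl member, and 2.52 Å for C9-C4 and 2.06 Å for C2-C7 at the transition state of the nitro member. The two members are about the same in the C2-C7 distance, the share of its change in bond order that C9-C4 has made and the share of its change in bond order that C2-C7 has made, all at the transition state. Then comes the other new bond, C9-C4, at the opposite end of the diene. C9-C4 at the transition state of the nitro member, 2.52 Å, is shorter than that bond at the transition state of the methyl member, 2.56 Å.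

Within each member, which of the two new bonds has come further? At the transition state of the methyl member, C2-C7 is further along than C9-C4, and at the transition state of the nitro member, C2-C7 is further along than C9-C4. Where does the saddle point sit on the way from the two molecules to the ring? The transition state is early in both members.

For the finished ring, the calculation has it that the reaction energy in electronic energy between the separate, relaxed molecules of the two sides at ωB97M-V/def2-TZVP//B3LYP-D3(BJ)/def2-SVP in the gas phase for the methyl member, -45.6 kcal/mol, and that for the nitro member, -46.0 kcal/mol, are about the same. Going back to the computed barriers, the barrier in electronic energy above the separated molecules at B3LYP-D3(BJ)/def2-SVP in the gas phase for the methyl member, 5.6 kcal/mol, and that for the nitro member, 6.4 kcal/mol, are about the same.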